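`CCC(=O)[C:1]1=[CH:2][CH2:8][C:6](=[O:5])[C@@H:9]1C`

A propanoyl group sits on C1 and a methyl group on C9 in the cyclic ketone on the left of `CCC(=O)[C:1]1=[CH:2][CH2:8][C:6](=[O:5])[C@@H:9]1C>>CCC(=O)/[C:1]([CH:2]=[CH2:8])=[CH:9]\C.[C-:6]#[O+:5]`. The step drawn here, read from left to right, is a cheletropic loss of carbon monoxide from a cyclic ketone to a diene. The ketone contains a five-membered carbocyclic ring. Within that ring, the carbonyl carbon C6 has two carbon neighbours: the methylene carbon C8 and the stereocentre C9, which bears the methyl group and one hydrogen. C1 and C2 share the ring double bond; C2 bears one hydrogen, and C1 joins the ring to the carbonyl carbon of the propanoyl group. On the product side, C8-C6 and C9-C6 are gone, and no new bond joins atoms that were unbonded in the ketone. C6 and O5 make up the separate carbon monoxide molecule, drawn with a C6-O5 triple bond, a negative formal charge on C6 and a positive one on O5. The other product is an open-chain ketone. In it, C8-C2 rises to a double bond, C1-C9 rises to a double bond, and C2-C1 drops to a single bond. C8 becomes a methylene end, and C9 is a stereocentre no longer.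

The energies are electronic, in the gas phase; only the level of the energy changes: the geometries are those of B3LYP-D3(BJ)/def2-SVP; by reaction energy is meant the difference between the separate, relaxed molecules of the two sides. This step's reaction energy is 30.1 kcal/mol at B3LYP/def2-SVP and 33.8 kcal/mol at B3LYP-D3(BJ)/def2-SVP: a shift of +3.7 kcal/mol. Within the class, over 454 counted steps, the shift has a median of +3.7 kcal/mol, eight of ten from +2.7 kcal/mol to +4.2 kcal/mol; this step, one of those counted, lies inside that span. On a further step of the class, the class's rule gives its reaction energy at B3LYP-D3(BJ)/def2-SVP as the one at B3LYP/def2-SVP plus 3.7 kcal/mol, with a margin of 1.0 kcal/mol (how far the span above reaches from its median); what the margin covers is the shift's spread among the counted steps, not the error of either level. Worked on this step, 30.1 kcal/mol plus 3.7 kcal/mol makes 33.8 kcal/mol: the value at B3LYP-D3(BJ)/def2-SVP, to the tenth. This step's reaction energy is better taken from ωB97M-V/def2-TZVP, which on the same geometries gives +28.9 kcal/mol.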